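Study notes on one step, as drawn: `c1ccc([Se:6]c2ccccn2)nc1.C[C:2](=[O:8])[O:4][OH:5]>>c1ccc([Se:6](c2ccccn2)=[O:5])nc1.C[C:2]([OH:8])=[O:4]`.

The forecaster thought that Se6 would attack O5, the peroxide oxygen that carries H5. It reasoned that a lone pair on Se6 would push into the antibonding orbital of O5-O4. The forecaster pictured H5 swinging toward O8 in a cyclic arrangement. For the height of the barrier, the forecaster looked at the two pyridyl rings. It argued that their ring nitrogens should pull density away from Se6. The forecaster inferred that Se6 should be a weaker nucleophile than the selenium of a dialkyl or diphenyl selenide. Selenium should still be a soft, polarizable donor, and the acetyl group should activate the peroxide. The forecaster concluded that the step should stay accessible, and it guessed one figure for the barrier above the complex.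

For the geometry, the forecaster expected the heavy atoms to lead and the proton to trail. It pictured H5 still bonded to O5 at the transition state, with O8 merely a contact. The forecaster guessed a distance for O5-H5 and another for H5-O8. It expected O5-H5 to stay close to a normal hydroxyl bond. The forecaster assumed that O5-O4 would be stretched moderately and that Se6-O5 would still be long. It concluded that the transition state should lie early on the path to the selenoxide and the acid.

Now the calculation, and the cast first. As drawn, from left to right, this step is an oxidation of a selenide to the selenoxide by a peracid. Partner A is `c1ccc([Se:6]c2ccccn2)nc1`, which bears Se6, and partner B is `C[C:2](=[O:8])[O:4][OH:5]`, which bears C2, H5, O4, O5 and O8. In partner B, C2 carries a methyl group, a double bond to O8 and a single bond to O4. O4 is joined to O5, and O5 holds H5. In partner A, Se6 stands between two six-membered rings, each with one ring nitrogen. Se6-O5 and H5-O8 form, and O5-H5 and O5-O4 break.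

Now the proton. The optimised structures give an O5-H5 distance of 0.99 Å at the reactant end of the path and an O5-H5 distance of 1.00 Å at the transition state. The forecast of 1.03 Å for O5-H5 is 0.03 Å longer than the calculated value and counts as a hit. Across to O8, the transition state has an H5-O8 distance of 1.72 Å. The forecast of 1.60 Å for H5-O8 is 0.12 Å shorter than the calculated value.

Next, the heavy atoms. The peroxide link shows an O5-O4 distance of 1.43 Å at the reactant end of the path and an O5-O4 distance of 1.78 Å at the transition state. The new selenium-oxygen contact shows an Se6-O5 distance of 2.32 Å and an Se6-O5 distance of 1.67 Å at the product end of the path.

Charges and bond orders need a convention: charges are IAO charges and bond orders are Wiberg bond orders in the IAO basis, at B3LYP-D3(BJ)/def2-SVP. The two forming bonds carry a bond order of 0.39 for Se6-O5 at the transition state and a bond order of 0.12 for H5-O8. The two breaking bonds carry a bond order of 0.74 for O5-H5 and a bond order of 0.56 for O5-O4. As for progress, Se6-O5 has covered 34% of the way to its product bond order, and O5-O4 has covered 43% of the way to its product bond order. On the proton's side, H5-O8 has covered 9% of the way to its product bond order, and O5-H5 has covered 6% of the way to its product bond order. On average the four forming and breaking bonds stand at 23% of their change in bond order. The blind forecast that the transition state would be early holds: the transition state is early.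

Then the electrons. Se6 carries a charge of 0.25 e on Se6 at the reactant end of the path and a charge of 0.47 e on Se6 at the transition state. O5 carries a charge of -0.33 e on O5 at the reactant end of the path and a charge of -0.46 e on O5 at the transition state. Between the molecules, partner A has given up 0.39 e of charge at the transition state, and partner B has taken up 0.39 e of charge at the transition state. The orbital pair to note is the HOMO of partner A at -5.8 eV at B3LYP-D3(BJ)/def2-SVP with the LUMO of partner B at -0.4 eV at B3LYP-D3(BJ)/def2-SVP. The gap from the HOMO of partner B to the LUMO of partner A at B3LYP-D3(BJ)/def2-SVP, 6.6 eV, is larger than the gap from the HOMO of partner A to the LUMO of partner B at B3LYP-D3(BJ)/def2-SVP, 5.4 eV.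

Energies last. The level is ωB97M-V/def2-TZVP//B3LYP-D3(BJ)/def2-SVP in the gas phase and the energies are given in free energy (low modes after Grimme, 1 atm), unless something else is named; a barrier is counted from the complex of the two partners. On the cost of reshaping the partners, the electronic distortion energy of partner B at B3LYP-D3(BJ)/def2-SVP in the gas phase, 20.6 kcal/mol, is larger than that of partner A, 3.9 kcal/mol. Against that cost stands an electronic interaction energy of -19.6 kcal/mol between the two distorted partners at the transition state at B3LYP-D3(BJ)/def2-SVP in the gas phase. Over the whole step the calculation has a -38.8 kcal/mol reaction energy in free energy (low modes after Grimme, 1 atm) between the minima at the two ends of the path at ωB97M-V/def2-TZVP//B3LYP-D3(BJ)/def2-SVP in the gas phase. Counted from the separated molecules, the climb is a barrier in electronic energy above the separated molecules at B3LYP-D3(BJ)/def2-SVP in the gas phase that comes to 5.0 kcal/mol. Counted from the complex, the calculation has a barrier in free energy (low modes after Grimme, 1 atm) above the complex of the two partners at ωB97M-V/def2-TZVP//B3LYP-D3(BJ)/def2-SVP in the gas phase that comes to 19.7 kcal/mol. The blind forecast of 15.0 kcal/mol for the barrier in free energy (low modes after Grimme, 1 atm) above the complex of the two partners at ωB97M-V/def2-TZVP//B3LYP-D3(BJ)/def2-SVP in the gas phase lies 4.7 kcal/mol under the calculated value.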